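How high is the barrier of this one step? I write it down: `c1(-c2ccc([c:6]c2OC[CH:8]=[CH2:7])C(F)(F)F)cn(-c2c(NC)ccc(c2)[N+](=O)[O-])cn1>>CNc1ccc([N+]([O-])=O)cc1-n1cc(nc1)-c1ccc(C(F)(F)F)[c:6]2[CH2:7][CH:8]COc21`. Read left to right, the step is a six-membered ring closure by an aryl radical on an allyl group.

I read the left side. C6 is the radical carbon, a ring atom with nothing attached to it beyond its two ring neighbours. One neighbour bears the trifluoromethyl group. The other neighbour bears an oxygen. That oxygen carries the allyl group: a methylene carbon, then C8, then C7. C7 is the terminal methylene carbon of the double bond.

Now the changes. One bond forms, C7-C6. C7-C8 becomes a single bond. In the product, C8 carries the radical. The new ring in the product has six members.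

I want a reference for the double bond, and I take C7-C8 at 1.32 Å at the path's reactant end. Now the transition state. How far apart are C6 and C7 there? What has become of C7-C8? I find a C7-C6 length of 2.34 Å in the transition structure, with C7-C8 measuring 1.34 Å in the transition structure. On the other side I set down C7-C6 at 1.51 Å at the path's product end and C7-C8 at 1.49 Å at the end of the path.

Energies come next, and here I use the setting: gas-phase electronic energy, with barriers counted from the starting minimum. The source of the coordinates and energies is a neural network potential named OrbMol v2. Back to my question: how high is it? I find a barrier that comes to 6.3 kcal/mol. Where does the step finish? I get a reaction energy of -37.9 kcal/mol from one end of the path to the other. A single starting conformer underlies the barrier. The potential was trained to match ωB97M-V in def2-TZVPD.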